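In `CC/[N:2]=[CH:5]/[C:8]1=[C:6]([CH3:9])CCCC1>>CC[NH:2]/[CH:5]=[C:8]1/CCCC[C:6]1=[CH2:9]`, H9-N2 forms and H9-C9 breaks. Reading the drawing, H9 sits on the methyl carbon C9, which hangs on C6 of a six-membered carbocycle, and it ends up on N2, the nitrogen that carries the ethyl group. Only one hydrogen moves, yet the carbons between those two atoms have to reshuffle their double bonds. C9-C6 rises to a double bond, and so does C8-C5. C6-C8 drops to a single bond, and so does C5-N2. The ring itself stays closed on both sides of the arrow, and the ethyl group comes along untouched.

The step drawn here, read from left to right, is a [1,5] sigmatropic shift of hydrogen from a methyl group, cis to the imine carbon and facing the lone pair of nitrogen, to the nitrogen of a 1-azadiene, giving a dienamine.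

As someone who makes molecules, I have three questions here. How high is the climb for H9 to get across? What is the reaction energy between the two ends? And how far do those numbers differ from one level of theory to the next?

The saddle point and the minima on both sides were optimised at B3LYP-D3(BJ)/def2-SVP, and those structures stay fixed; every other level below is a single-point energy on them. Some bookkeeping comes in here: the setting, unless another is named: electronic energy, B3LYP-D3(BJ)/def2-SVP, the gas phase, with a barrier measured from the reactant at its lowest located minimum.

Carrying H9 over from C9 to N2 means crossing a 26.5 kcal/mol barrier above the reactant at its lowest located minimum, in electronic energy at B3LYP-D3(BJ)/def2-SVP in the gas phase. The step as a whole carries a reaction energy that comes to 3.1 kcal/mol between the reactant and the product, each at its lowest located minimum, in electronic energy at B3LYP-D3(BJ)/def2-SVP in the gas phase.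

What height does M06-2X/6-31G(d) give for the same crossing? Here H9 has to pass a 32.2 kcal/mol barrier above the reactant at its lowest located minimum, in electronic energy at M06-2X/6-31G(d)//B3LYP-D3(BJ)/def2-SVP in the gas phase. The full step comes with a reaction energy that comes to 6.3 kcal/mol between the reactant and the product, each at its lowest located minimum, in electronic energy at M06-2X/6-31G(d)//B3LYP-D3(BJ)/def2-SVP in the gas phase. With B3LYP-D3(BJ)/def2-SVP as the reference, M06-2X/6-31G(d)//B3LYP-D3(BJ)/def2-SVP gives a barrier, counted from the reactant at its lowest located minimum, that is 5.7 kcal/mol higher, in electronic energy in the gas phase.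

The basis set changes in M06-2X/6-311+G(d,p), so what does that level say? The transfer of H9 needs a 30.2 kcal/mol barrier above the reactant at its lowest located minimum, in electronic energy at M06-2X/6-311+G(d,p)//B3LYP-D3(BJ)/def2-SVP in the gas phase. For the two ends, the calculation has a reaction energy that comes to 2.7 kcal/mol between the reactant and the product, each at its lowest located minimum, in electronic energy at M06-2X/6-311+G(d,p)//B3LYP-D3(BJ)/def2-SVP in the gas phase. With B3LYP-D3(BJ)/def2-SVP as the reference, M06-2X/6-311+G(d,p)//B3LYP-D3(BJ)/def2-SVP gives a barrier, counted from the reactant at its lowest located minimum, that is 3.7 kcal/mol higher, in electronic energy in the gas phase.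

What do the same two questions bring at ωB97X-D/6-311+G(d,p)? On its way to N2, H9 faces a 29.6 kcal/mol barrier above the reactant at its lowest located minimum, in electronic energy at ωB97X-D/6-311+G(d,p)//B3LYP-D3(BJ)/def2-SVP in the gas phase. The whole step shows a reaction energy that comes to 2.9 kcal/mol between the reactant and the product, each at its lowest located minimum, in electronic energy at ωB97X-D/6-311+G(d,p)//B3LYP-D3(BJ)/def2-SVP in the gas phase. With B3LYP-D3(BJ)/def2-SVP as the reference, ωB97X-D/6-311+G(d,p)//B3LYP-D3(BJ)/def2-SVP gives a barrier, counted from the reactant at its lowest located minimum, that is 3.1 kcal/mol higher, in electronic energy in the gas phase.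

And what does ωB97X-D/def2-TZVP give? The crossing of H9 stands at a 29.9 kcal/mol barrier above the reactant at its lowest located minimum, in electronic energy at ωB97X-D/def2-TZVP//B3LYP-D3(BJ)/def2-SVP in the gas phase. Reactant and product are set apart by a reaction energy that comes to 3.0 kcal/mol between the reactant and the product, each at its lowest located minimum, in electronic energy at ωB97X-D/def2-TZVP//B3LYP-D3(BJ)/def2-SVP in the gas phase. With B3LYP-D3(BJ)/def2-SVP as the reference, ωB97X-D/def2-TZVP//B3LYP-D3(BJ)/def2-SVP gives a barrier, counted from the reactant at its lowest located minimum, that is 3.4 kcal/mol higher, in electronic energy in the gas phase.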